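Bonds to make and break in `O[CH:5]=[CH2:6].N[CH:9](N)[CH:2](N)N>>N[C:9](N)=[C:2](N)N.O[CH2:5][CH3:6]`: C5-H2 and C6-H9 form, H2-C2 and H9-C9 break. By its class are meant the steps of two public data sets, computed anew, that share its pattern of bonds formed, broken and changed in order between the same elements.

Two molecules to keep apart in my head. The one carrying C5 and C6 is ethenol, a two-carbon alkene with a hydroxyl group on C5. C5 bears that hydroxyl group and one hydrogen of its own, and C6 is a methylene end with two hydrogens and no other substituent. The other molecule is a tetraaminoethane: C2 and C9 are joined by a single bond, and each of these carbons bears two amino groups and one hydrogen. On C2 that hydrogen is H2; on C9 it is H9. These two hydrogens are the atoms that change partners. H2 goes from C2 to C5, and H9 goes from C9 to C6. The hydroxyl oxygen stays on C5, and the four amino nitrogens stay where they are drawn, two on C2 and two on C9. C2 and C9 stay joined, and so do C5 and C6. At the saddle point the reacting atoms C5, H2, C2, C9, H9 and C6 form a ring of six atoms. C2-C9 rises to a double bond, and C5-C6 drops to a single bond. The products are tetraaminoethene, whose new double bond carries two amino groups at each end and whose two alkene carbons bear no hydrogen, and ethanol, in which C5 now bears the hydroxyl group and two hydrogens and C6 bears three hydrogens.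

Counted from the separated molecules: electronic energies, gas phase, geometries from B3LYP-D3(BJ)/def2-SVP throughout. -7.1 kcal/mol: by so much this step's barrier moves from B3LYP/def2-SVP, 50.1 kcal/mol, to B3LYP-D3(BJ)/def2-SVP, 43.0 kcal/mol. The 71 steps of its class computed alike show -5.7 kcal/mol in the median for that change, eight of ten between -6.9 kcal/mol and -4.7 kcal/mol: this step lies under the lower end of that span. The barrier at B3LYP/def2-SVP with the class's median added came within 1.2 kcal/mol of the barrier at B3LYP-D3(BJ)/def2-SVP in eight of ten or more of these steps: allow for as much on a next step of the class. On this step itself 50.1 kcal/mol with the median added gives 44.4 kcal/mol, 1.4 kcal/mol from the 43.0 kcal/mol at B3LYP-D3(BJ)/def2-SVP: outside that allowance; with nothing added the two barriers lie 7.1 kcal/mol apart; this step is itself among the 71 steps counted. On the same geometries the more reliable ωB97M-V/def2-TZVP gives this step a barrier of 57.3 kcal/mol.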